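The forecaster thought first of the adjacent charges in the substrate, which nothing would stabilise in the gas phase. The reaction as drawn is `CC(C)(C)O[C@@:9]([NH2+:7][C@@H]([C@@H](CCCC)CC(O)=O)C)(Oc1ccccc1)[O-:2].c1ccc[c:11](=[O:1])[nH:8]1>>c1ccccc1O[C@@:9]([OH:2])(OC(C)(C)C)[NH:7][C@@H]([C@H](CC(O)=O)CCCC)C.[c:11]1([OH:1])cccc[n:8]1`. As drawn, the step is a proton relay through 2-pyridone which converts a zwitterionic tetrahedral adduct into the neutral one. In the substrate, N7 carries a positive charge and O2 a negative one, and both are bonded to C9, which also bears a phenoxy group and a tert-butoxy group. In the pyridone, N8 carries H8 and is bonded to C11, which bears O1. Two bonds form, O2-H8 and H7-O1, and two break, N7-H7 and N8-H8.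

The forecaster reasoned that the alkoxide on C9 would be very basic. It argued that the ammonium at N7 would be strongly acidic because it sat on a carbon with three electronegative groups. Neutralising this charge separation should release a great deal of energy, even after paying for the hydroxypyridine tautomer; the forecaster was mistaken to assume such a cost, since in the gas phase that tautomer is about as stable as the pyridone. The forecaster pictured a closed cycle through O2, H8, N8, C11, O1, H7, N7 and C9. That cycle should need little distortion at the transition state. The forecaster expected H8 to move to O2 first because the alkoxide would pull hard on the proton at N8. That would leave a ring with a much more basic O1. The highest point was expected to come while H7 moved, with N7-H7 stretched but shorter than the forming H7-O1 contact. The forecaster assumed that a strong contact to O1 would polarise the ammonium in the reactant. It inferred both lengths at the transition state from that contact. The barrier should arise mainly from tightening the cycle and from the supposed tautomer cost.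

A neural network potential named OrbMol v2 supplied both energies and geometries. The zero is the reactant-side minimum, in gas-phase electronic energy; in that minimum the molecules form one complex. For this step the computation shows a barrier of 5.1 kcal/mol. The blind guess of 3.0 kcal/mol for the barrier proved 2.1 kcal/mol too low. A single conformer and arrangement of the partners was followed, and a lower one may exist.

Now the geometry around H8. The pyridone side shows N8-H8 measuring 1.05 Å at the start of the path and N8-H8 measuring 1.35 Å in the transition state. On the side of the substrate, the optimised structures have O2-H8 measuring 1.15 Å in the transition structure and O2-H8 measuring 0.99 Å at the end of the path. Wiberg bond orders were taken from GFN2-xTB. The two bonds to H8 carry an N8-H8 bond order of 0.36 in the transition structure and an O2-H8 bond order of 0.51. Elsewhere in the same structure stand a C9-O2 bond order of 1.11 and an O1-C11 bond order of 1.36.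

The geometry around H7 comes next. N8-H8 in the transition state, 1.35 Å, is longer than N7-H7, 1.14 Å. The two bonds to H7 carry an N7-H7 bond order of 0.62 at the transition state and an H7-O1 bond order of 0.26. At the ammonium nitrogen, the optimised structures have an N7-H7 separation of 1.05 Å at the start of the path and N7-H7 measuring 1.14 Å in the transition state. The forecast of 1.17 Å for N7-H7 proved 0.03 Å too long. At O1 the computation gives H7-O1 at 1.39 Å at the transition state and H7-O1 measuring 1.00 Å at the path's product end. The blind guess of 1.40 Å for H7-O1 at the saddle turned out 0.01 Å too long. The potential imitates ωB97M-V with def2-TZVPD. The energy of the saddle point was lowered by three tenths of a kcal/mol, to match DFT on similar steps. Zero-point energy is not part of the electronic energies, and a hydrogen moves in this step.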